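Start with what you can read off the drawing: `C[C:9]1=[CH:2][C@H:7]([SiH3:3])[CH:1]=[CH:8]1>>C[C:9]1=[CH:8][C@@H:1]([SiH3:3])[CH:7]=[CH:2]1`.

You are looking at a five-membered carbon ring carrying two groups, a silyl group and a methyl group. Where do they sit? The silyl group, with its silicon labelled Si3, stands on C7, the one saturated ring carbon on the left, and C7 also carries a hydrogen. C7 has two ring neighbours. On one side lies C1, which carries a hydrogen and is double-bonded to C8. On the other side lies C2, which carries a hydrogen and is double-bonded to C9. The methyl group stands on C9, and C9 is joined to C8, which closes the ring.

Now go to the right-hand structure. Si3 stands on C1, and C1 is now the saturated ring carbon. Count around the ring in both drawings: one ring carbon lies between the silicon-bearing carbon and C9, namely C2 on the left and C8 on the right.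

So which bonds change? Si3-C1 forms and Si3-C7 breaks. C7-C2 rises to a double bond, and C8-C9 rises to a double bond. C1-C8 drops to a single bond, and C9-C2 drops to a single bond.

As drawn, from left to right, this step is a [1,5]-sigmatropic shift of a silyl group around a cyclopentadiene ring.

What would you forecast from the structures alone? The forecaster reasoned that the two structures were mirror images, so that the step would be degenerate and thermoneutral. It thought that this symmetry would put the transition state at the midpoint of the path, with silicon bridging C7 and C1 equally. The forecaster argued that the breaking and the making were one motion seen from either end, so neither bond should lead the other. It concluded that the path should run as a single concerted stage, with one saddle and no intermediate.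

And the height of the barrier? The forecaster judged silicon a good migrating atom, large and polarisable, with a soft bond to carbon. It reasoned that low-lying empty orbitals could let silicon reach both end carbons of the ring fragment at once. Delocalisation over all five ring carbons should help as well, and the methyl group should matter only slightly. The forecaster concluded that these features would keep the barrier below that of a hydrogen or alkyl shift in the same ring.

Now walk the path, with two conventions settled at the outset. Energies are given in electronic energy at B3LYP-D3(BJ)/def2-SVP in the gas phase, unless something else is named, and a barrier is counted from the minimum at the reactant end of the path. In the same way, the bond orders are of Wiberg's kind, in the IAO basis and the charges are IAO charges.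

Begin with Si3-C7 and Si3-C1, the two bonds that silicon trades between its ring carbons. At 2% of the stretch of the path in which the bonds change the electronic energy at B3LYP-D3(BJ)/def2-SVP in the gas phase is 2.7 kcal/mol above the minimum at the reactant end of the path, with Si3-C1 at 2.57 Å (bond order 0.07), Si3-C7 at 1.93 Å (0.78).

Keep your eye on those same two bonds as you move on to the top of the path. Where does the transition state lie? The transition state comes at 50% of the stretch of the path in which the bonds change. Look again at silicon and its two ring carbons: at 50% of the stretch of the path in which the bonds change the electronic energy at B3LYP-D3(BJ)/def2-SVP in the gas phase is 14.9 kcal/mol above the minimum at the reactant end of the path, with Si3-C1 at 2.15 Å (bond order 0.43), Si3-C7 at 2.15 Å (0.44). The blind forecast that the transition state would be central holds: judged by how far the bond changes have come, the transition state is central.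

What of the shape of the whole path? The forecast that the path would run in one stage holds: the path runs in one stage.

How high is the climb? It comes out as a 14.9 kcal/mol barrier in electronic energy above the minimum at the reactant end of the path at B3LYP-D3(BJ)/def2-SVP in the gas phase. Beside it stands a 13.6 kcal/mol barrier in electronic energy above the minimum at the reactant end of the path at ωB97M-V/def2-TZVP//B3LYP-D3(BJ)/def2-SVP in the gas phase. On the height of that climb, the blind forecast of 15.0 kcal/mol for the barrier in electronic energy above the minimum at the reactant end of the path at B3LYP-D3(BJ)/def2-SVP in the gas phase was 0.1 kcal/mol too high, which counts as a hit.

As for the timing of the two silicon-carbon bonds, the blind forecast that the two bonds would change together along the path is left without a verdict here.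

Now go past the top and look at silicon and its two ring carbons once more: at 100% of the stretch of the path in which the bonds change the electronic energy at B3LYP-D3(BJ)/def2-SVP in the gas phase is 2.4 kcal/mol above the minimum at the reactant end of the path, with Si3-C1 at 1.93 Å (bond order 0.78), Si3-C7 at 2.58 Å (0.07). The point at 100% of that stretch is not the path's end: its energy stands 2.4 kcal/mol above the minimum at the product end of the path. Last comes a reaction energy in electronic energy between the minima at the two ends of the path at B3LYP-D3(BJ)/def2-SVP in the gas phase that comes to 0.0 kcal/mol.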